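Question: in `C[C:9]#[N+:2][CH2-:8].C[C:3]#[C:6]c1ccc(Cl)cc1>>C[C:9]1=[N:2][CH2:8][C:3](C)=[C:6]1c1ccc(Cl)cc1`, which bonds change between which atoms, and how high is the barrier of the step?

In one molecule, a methyl group sits on C9, and C9 is triple-bonded to N2. N2 bears the formal positive charge and is bonded to the methylene end C8, which bears the formal negative charge. In the other molecule, a triple bond joins C3 and C6; C3 bears a methyl group and C6 a para-chlorophenyl ring.

The step drawn here, read from left to right, is a 1,3-dipolar cycloaddition of a nitrile ylide to an alkyne.

The reacting ends of the ylide are C9 and C8, and those of the alkyne are C6 and C3. C9-C6 forms and C8-C3 forms: these are the two new bonds of the step. C6-C3 drops to a double bond. The carbon-nitrogen triple bond of the ylide is drawn as a double bond in the product.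

The product holds a new five-membered ring of C9, N2, C8, C3 and C6, and it carries no formal charge. C8 is now a ring methylene bonded to N2 and C3, and C9 now bears a double bond to N2 and a single bond to C6.

Measured from the separated molecules, the two barriers share one level, B3LYP-D3(BJ)/def2-SVP, which also gave geometries and harmonic frequencies; each gas counts as ideal, 1 atm, 298.15 K; in this class two molecules meet at the saddle point.

The Gibbs free energy of activation is the electronic barrier plus the changes in zero-point energy and thermal enthalpy, plus the entropy term, which is minus the temperature times the change in entropy.

This step has an electronic barrier of 6.3 kcal/mol; in free energy it stands at 19.4 kcal/mol: a correction of +13.1 kcal/mol.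

+12.6 kcal/mol is the entropy term by itself: where two molecules moved and turned freely, one unit does so at the saddle point, and the rest has become vibration.

167 steps of the class are counted: their median correction is +12.6 kcal/mol, and four of five run from +11.6 kcal/mol to +13.7 kcal/mol; this step's correction lies inside that range.

For a further step of the class: its electronic barrier plus 12.6 kcal/mol, margin 1.1 kcal/mol: enough in at least four of five counted steps.

This step's own sum, 18.9 kcal/mol, misses the computed 19.4 kcal/mol by 0.5 kcal/mol: inside the margin.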